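Follow the step `C[Si](C)(C)[C@H:7]1[CH2:8][CH:2]=[N:3]1>>C[Si](C)(C)/[CH:7]=[N:3]\[CH:2]=[CH2:8]` from the reactant to the product: where does the transition state lie, and how high is the barrier?

The reactant is a four-membered ring. Going round it, one meets C7, C8, C2 and N3. A trimethylsilyl group sits on C7, which also carries one hydrogen and is bonded to both C8 and N3. C8 is a methylene carbon between C7 and C2. C2 carries one hydrogen and is double-bonded to N3, the only ring atom with no group on it. The product is an open chain: the silyl group stands on C7, then come N3 and C2, and C8 is a methylene end. C7 keeps its hydrogen and its silyl group on both sides of the arrow, and both sides hold the same atoms.

Four bonds change as drawn. C8-C7 breaks. C8-C2 rises to a double bond, and so does N3-C7. C2-N3 drops to a single bond. As drawn, from left to right, this step is a four-electron ring opening of a 1-azetine.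

In how many stages does the path run? The path runs in one stage.

By bond order is meant the Wiberg bond order in the IAO basis. Unless something else is named, an energy here is an electronic energy at B3LYP-D3(BJ)/def2-SVP in the gas phase, and a barrier is counted from the minimum at the reactant end of the path.

On the calculated path, the bond to look at is C8-C7, which joins the silyl-bearing carbon to the methylene carbon: at 26% of the stretch of the path in which the bonds change the electronic energy at B3LYP-D3(BJ)/def2-SVP in the gas phase is 26.7 kcal/mol above the minimum at the reactant end of the path, with C8-C7 at 1.99 Å (bond order 0.77).

Where does the transition state lie? The transition state comes at 42% of the stretch of the path in which the bonds change.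

How far have the bond changes come at that saddle point? Judged by how far the bond changes have come, the transition state is central.

How high does the saddle point stand? The calculation gives a barrier of 30.7 kcal/mol in electronic energy above the minimum at the reactant end of the path at B3LYP-D3(BJ)/def2-SVP in the gas phase. Beside it stands a barrier of 33.4 kcal/mol in electronic energy above the minimum at the reactant end of the path at ωB97M-V/def2-TZVP//B3LYP-D3(BJ)/def2-SVP in the gas phase.

And at what place in the stretch does the bond between the silyl-bearing carbon and the methylene carbon pass the middle of its change? C8-C7 reaches half of its change at 45% of the stretch of the path in which the bonds change.

Then C8 and C7 are the pair to look at once more: at 97% of the stretch of the path in which the bonds change the electronic energy at B3LYP-D3(BJ)/def2-SVP in the gas phase is 5.2 kcal/mol above the minimum at the reactant end of the path, with C8-C7 at 2.64 Å (bond order 0.11).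

The point at 97% of that stretch is not the path's end: its energy stands 9.8 kcal/mol above the minimum at the product end of the path. The step as a whole comes out with a -4.6 kcal/mol reaction energy in electronic energy between the minima at the two ends of the path at B3LYP-D3(BJ)/def2-SVP in the gas phase.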